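What does this ylide become when the hydrogen shifts, and which bonds change on the way?

Start with the drawing, `C[N+:10](=[CH2:7])[CH-:3]/[CH:6]=[C:8](/c1ccccc1F)[CH3:4]>>C[N:10]([CH3:7])/[CH:3]=[CH:6]\[C:8](c1ccccc1F)=[CH2:4]`, and with the groups at the reacting atoms. H4 sits on C4, the carbon of a methyl group on C8, and the ortho-fluorophenyl ring stands on C8 as well. C7, the other reacting carbon, is a methylene group double-bonded to N10, and N10 carries a further methyl group.

As drawn, from left to right, this step is a [1,6] shift of hydrogen from a methyl group, cis to the dipole on the far carbon of the vinyl group, to the methylene end of a vinyl azomethine ylide, giving an N-methyl-1-aminodiene.

The molecule on the left is the azomethine ylide, with a formal plus charge on N10 and a formal minus charge on C3; C6 links C3 to C8. The molecule on the right is neutral as drawn: an aminodiene with N10 at one end of the chain C3, C6, C8, C4. One bond is new on the product side, H4-C7, and C7 is now a methyl carbon on N10. One bond is gone, H4-C4, and C4 is now a methylene end. The drawing also redistributes the double bonds along the chain. N10-C7 drops to a single bond. C6-C3 rises to a double bond, with N10 and C8 cis across it. C8-C6 drops to a single bond. C4-C8 rises to a double bond.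

The two reaction energies told here are taken between the reactant and the product, each at its lowest located minimum, as the product side's energy less the reactant side's; in this class one molecule becomes another; a single level serves throughout, B3LYP-D3(BJ)/def2-SVP in the gas phase, for geometries and harmonic frequencies too; 298.15 K, every species an ideal gas at 1 atm; the entropy term means minus the temperature times the entropy of the product side less that of the reactant side, so lost entropy shows as a plus. For this step the calculation gives a reaction energy of -17.6 kcal/mol in electronic energy and of -16.5 kcal/mol in free energy: its correction is +1.1 kcal/mol. As many molecules come out as went in, so free motion is neither won nor lost to speak of: the entropy term alone comes to +0.6 kcal/mol; beside the entropy term stands +0.5 kcal/mol of zero-point energy and thermal enthalpy. Over all 17,607 computed steps in which one molecule becomes another, whatever their class, none larger than 26 non-hydrogen atoms, the corrections have their median at +0.1 kcal/mol; -1.6 kcal/mol to +3.1 kcal/mol holds four in five; a step of an unknown class can go by the rule by the count of molecules: its electronic reaction energy alone, with a margin of 3.0 kcal/mol. The 127 steps counted for this class have their median correction at +1.4 kcal/mol, and four in five of the corrections lie between +0.3 kcal/mol and +2.5 kcal/mol; this step lies inside that range. To estimate the reaction energy in free energy of a further step of this class, add 1.4 kcal/mol to its electronic reaction energy and allow a margin of 1.1 kcal/mol, which is that range's greatest distance from the median and holds at least four in five of the counted corrections; what the margin covers is the correction's spread, not the error of a reaction energy; a class whose margin is over half of its median (1.1 kcal/mol on 1.4 kcal/mol) settles the correction's sign in four cases of five and leaves its size between +0.3 kcal/mol and +2.5 kcal/mol: the sign carries over, the amount does not. Here the rule by the count of molecules leaves -17.6 kcal/mol as it stands, and the calculation gives -16.5 kcal/mol: a gap of 1.1 kcal/mol, inside that rule's margin of 3.0 kcal/mol. With the class's median instead, -17.6 kcal/mol plus 1.4 kcal/mol makes -16.2 kcal/mol, 0.3 kcal/mol away from the computed -16.5 kcal/mol, inside the class's margin of 1.1 kcal/mol; of the two the class's rule lands nearer.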